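`[H]/[N:6]=[CH:1]/C(C)C/[C:2](=[CH:7]\N)[CH3:9]`

Look at the ring of atoms in which the bonds change: C1, N6, H9, C9, C2 and C7, a ring of six reacting atoms at the saddle point. Now trace it in the reactant, `[H]/[N:6]=[CH:1]/C(C)C/[C:2](=[CH:7]\N)[CH3:9]`. At one end of the chain you find an imine, C1 doubly bonded to N6. At the other end you find an alkene, C2 doubly bonded to C7, with an amino group on C7 and a methyl group, C9, on C2. H9 is one of the hydrogens of that methyl group.

What has to happen to reach `CC1C[C:2](=[CH2:9])[CH:7](N)[CH:1]1[NH2:6]`? C7-C1 forms, and that closes a carbocycle of five atoms in the product. N6-H9 forms, while C9-H9 breaks, so the hydrogen passes from the methyl carbon to the imine nitrogen. C2-C7 drops to a single bond, C9-C2 rises to a double bond, and C1-N6 drops to a single bond. You end with two amino groups on neighbouring ring carbons and a methylene group outside the ring.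

Where do the geometries come from? The saddle point and the minima on both sides of it were optimised at B3LYP-D3(BJ)/def2-SVP in the gas phase; every other level is a single point on those structures.

Here are the questions for you. How high is the barrier of this step? And what happens to that number when you keep the structures and change only the level?

A convention before any energy: what follows is electronic energy at B3LYP-D3(BJ)/def2-SVP in the gas phase wherever nothing else is named, with each barrier counted from the minimum at the reactant end of the path.

Take the shifts one level at a time. Begin with the level nearest in name: set against B3LYP-D3(BJ)/def2-SVP, B3LYP/def2-SVP//B3LYP-D3(BJ)/def2-SVP raises the barrier, counted from the minimum at the reactant end of the path, by 3.3 kcal/mol, both in electronic energy in the gas phase. What of the remaining level? There, set against B3LYP-D3(BJ)/def2-SVP, ωB97M-V/def2-TZVP//B3LYP-D3(BJ)/def2-SVP raises the barrier, counted from the minimum at the reactant end of the path, by 7.0 kcal/mol, both in electronic energy in the gas phase.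

Now the barriers themselves, in that order of levels: with the saddle point and the minima on both sides kept as optimised at B3LYP-D3(BJ)/def2-SVP, the barrier in electronic energy above the minimum at the reactant end of the path in the gas phase comes to 42.5 kcal/mol at B3LYP-D3(BJ)/def2-SVP, 45.8 kcal/mol at B3LYP/def2-SVP and 49.6 kcal/mol at ωB97M-V/def2-TZVP.

Which way does the energy balance of the step lie? At the geometry's own level the calculation gives a reaction energy in electronic energy between the minima at the two ends of the path at B3LYP-D3(BJ)/def2-SVP in the gas phase that comes to -3.7 kcal/mol. The next level in the list yields a reaction energy in electronic energy between the minima at the two ends of the path at B3LYP/def2-SVP//B3LYP-D3(BJ)/def2-SVP in the gas phase that comes to -2.1 kcal/mol. For the remaining level you get a reaction energy in electronic energy between the minima at the two ends of the path at ωB97M-V/def2-TZVP//B3LYP-D3(BJ)/def2-SVP in the gas phase that comes to -7.0 kcal/mol.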